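`C[C:3](=[S:1])[O:4][c:9]1ccccc1-c1cccc(F)c1`

Two bonds are at stake here, C9-S1 and C9-O4, and you read them off this reaction: `C[C:3](=[S:1])[O:4][c:9]1ccccc1-c1cccc(F)c1>>C[C:3]([S:1][c:9]1ccccc1-c1cccc(F)c1)=[O:4]`. The step drawn here, read from left to right, is a 1,3 shift of an aryl group from oxygen to sulfur in O-aryl thiono compounds.

What is the molecule on the left? Look at C3: it bears a methyl group, a double bond to S1 and a single bond to O4, and O4 links C3 to C9, a carbon of a benzene ring. What else sits on that ring? One neighbour of C9 bears a hydrogen atom; the other, in the ortho position, bears a second benzene ring, and you find a fluorine atom on that second ring, meta to the link between the two rings.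

And the molecule on the right? It is a thioester, in which S1 links C3 to C9. What is new on the product side? C9-S1 forms. What is gone? C9-O4 breaks. Now look at C3 again, and you see two more changes in the drawing: O4-C3 rises to a double bond, and C3-S1 drops to a single bond.

How do the neighbours of the heteroatoms compare across the arrow? On the left, O4 has two neighbours, C3 and C9, and S1 has one, C3. On the right, S1 has two neighbours, C3 and C9, and O4 has one, C3.

All energies are electronic energies in the gas phase; one set of geometries, optimised at B3LYP-D3(BJ)/def2-SVP, serves both levels; by reaction energy is meant the difference between the reactant and the product, each at its lowest located minimum. This step's reaction energy reads -9.6 kcal/mol at B3LYP-D3(BJ)/def2-SVP and -10.8 kcal/mol at ωB97M-V/def2-TZVP: the reaction energy shifts by -1.2 kcal/mol. Among the 253 steps counted for this class, the shift has its median at -1.4 kcal/mol; -1.9 kcal/mol to -1.0 kcal/mol holds eight of ten; among those counted, this step lies inside that span. With a further step of this class in hand, take 1.4 kcal/mol off the value at B3LYP-D3(BJ)/def2-SVP, and the result estimates that step's reaction energy at ωB97M-V/def2-TZVP; 0.5 kcal/mol is the margin, that span's farthest reach from its median; what the margin covers is the shift's spread among the counted steps, not the error of either level. Applied to this step, the rule turns -9.6 kcal/mol into -11.0 kcal/mol (less 1.4 kcal/mol); the calculation at ωB97M-V/def2-TZVP has -10.8 kcal/mol, a gap of 0.2 kcal/mol, inside the margin; without the median shift the two values lie 1.2 kcal/mol apart.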